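The question is how the step `[CH2:3]=[CH:6][CH:2]=[O:7].CCO[CH:1]=[C:5](C)C>>CCO[C@H:1]1[O:7][CH:2]=[CH:6][CH2:3][C:5]1(C)C` runs, bond by bond, and how high its barrier is.

C1 bears the ethoxy group and one hydrogen, and C5, double-bonded to C1, bears two methyl groups. In the other partner, C2 carries the carbonyl oxygen O7 and is joined to C6, which is double-bonded to the terminal methylene carbon C3. Two bonds form, C3-C5 and O7-C1. C5-C1 drops to a single bond, C2-O7 drops to a single bond, C3-C6 drops to a single bond, and C6-C2 rises to a double bond. The drawn product holds a ring of six atoms, O7, C2, C6, C3, C5 and C1, with the ethoxy group on C1 next to O7 and both methyl groups on C5. The step drawn here, read from left to right, is a hetero-Diels-Alder reaction of a heterodiene with an alkene.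

The forecaster reasoned that the ethoxy group would push density onto C1 and make C5 the nucleophilic end. The forecaster thought that the carbonyl would make C3 the electrophilic end and O7 the nucleophilic one. The natural pairing would then be C3 with C5, so C3-C5 should change before O7-C1. The forecaster expected one transition state, no intermediate and a path in one stage. The forecaster reasoned that strong activation by the ethoxy group would place the transition state centrally on the path. The forecaster judged that the two methyl groups on C5 would raise the barrier somewhat.

Now to the calculation, which follows the exo path, with the reacting atoms forming a ring of six atoms at the transition state. Unless something else is named, barriers are counted from the complex of the two partners and given in electronic energy, in the gas phase, at B3LYP-D3(BJ)/def2-SVP. By bond order is meant the Wiberg bond order in the IAO basis, by charge the IAO charge.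

The pairs to watch are C3 with C5 and O7 with C1: 1% into the stretch of the path in which the bonds change, the electronic energy at B3LYP-D3(BJ)/def2-SVP in the gas phase stands at 6.8 kcal/mol above the complex of the two partners; C3-C5 is 2.61 Å long (bond order 0.07), O7-C1 is 2.68 Å long (0.03).

Where does the transition state lie? The transition state lies at 38% of the stretch of the path in which the bonds change. The climb to it is a barrier that comes to 20.4 kcal/mol in electronic energy above the complex of the two partners at ωB97M-V/def2-TZVP//B3LYP-D3(BJ)/def2-SVP in the gas phase. Beside it stands a barrier that comes to 16.6 kcal/mol in electronic energy above the complex of the two partners at B3LYP-D3(BJ)/def2-SVP in the gas phase. The blind forecast of 20.0 kcal/mol for the barrier in electronic energy above the complex of the two partners at B3LYP-D3(BJ)/def2-SVP in the gas phase proved 3.4 kcal/mol too high.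

On the position of the transition state, the blind forecast that the transition state would be central does not hold: the two forming bonds have made 36% of their change in bond order at the transition state, on average: by that measure (under 40% early, over 60% late) it is early; where it lies on the way, in per cent of the stretch, is another measure.

Do C3-C5 and O7-C1 change together or one after the other? The blind forecast that C3-C5 would change before O7-C1 along the path holds: along the path C3-C5 changes before O7-C1. In numbers, C3-C5 is half changed at 37% of the stretch of the path in which the bonds change, and O7-C1 is half changed at 66% of that stretch.

The profile comes next: the blind forecast that the path would run in one stage holds: the path runs in one stage.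

The bonds to read again are C3-C5 and O7-C1: 100% into the stretch of the path in which the bonds change, the electronic energy at B3LYP-D3(BJ)/def2-SVP in the gas phase stands at 15.2 kcal/mol below the complex of the two partners; C3-C5 is 1.55 Å long (bond order 0.96), O7-C1 is 1.54 Å long (0.84). At 100% of that stretch the path is not yet at its end: the energy there lies 13.3 kcal/mol above the minimum at the product end of the path. The step shows a -28.5 kcal/mol reaction energy in electronic energy between the minima at the two ends of the path at B3LYP-D3(BJ)/def2-SVP in the gas phase.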